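What does this step look like at its transition state, and how high is its barrier?

Let us begin with the drawing: `O=C1C=CCCN1[C:7](/[CH:3]=[CH:5]/c1c(OC)cc(OC)c(OC)c1)=O.[S-:1]CCO>>c1c(c(OC)cc(c1OC)OC)[C@@H:5]([S:1]CCO)/[CH:3]=[C:7](\[O-])N1CCC=CC1=O`. C5 is an alkene carbon that carries the trimethoxyphenyl ring and one hydrogen. C3 is its alkene partner and is joined to C7, a carbonyl carbon. C7 also bears a ring nitrogen, and that nitrogen carries a second carbonyl group in its ring. S1 holds the negative charge of the hydroxyethanethiolate, and a hydroxyl group stands at the other end of its two-carbon chain. Between the reactants and the product, C5-S1 forms, C5-C3 falls to a single bond, C3-C7 becomes double and the bond from C7 to its oxygen falls to a single bond. The negative charge of the product is drawn on the oxygen attached to C7.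

The reaction is a conjugate addition of a thiolate to an unsaturated carbonyl compound.

Now take the view of a forecaster who had to judge this step blind. The forecaster was given the drawings, the bonds that change, the method and what was asked, but no number. The forecaster reasoned that a bare thiolate in the gas phase would be a very strong nucleophile. It reasoned that the nitrogen shared with a second carbonyl would activate the acceptor. The methoxy groups were expected to reduce the electrophilicity of C5 by donating into the double bond. The forecaster judged that the loss of styryl conjugation would also work against the addition. The forecaster concluded that these effects should make this addition harder than addition to a simple acrylamide. The forecaster expected C5-S1 to be stretched at the saddle point because sulfur bonds are long. The neural network potential OrbMol v2 yielded both energies and geometries. The potential was fitted to ωB97M-V/def2-TZVPD. A small network taught on similar steps at the potential's target DFT level corrected both geometries and energies.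

Now for the transition state itself. Bond orders (Wiberg) and charges come from GFN2-xTB. At the transition state the optimised structure has C5-S1 of length 2.47 Å in the transition structure. The forecast of 2.42 Å for C5-S1 is 0.05 Å shorter than the calculated value. The same structure carries a C5-S1 bond order of 0.35, a C5-C3 bond order of 1.45 and a C3-C7 bond order of 1.25.

Which partner gives electrons? The hydroxyethanethiolate has given up electron density at the saddle point, and the substrate has taken up electron density at the saddle point.

How high is the climb? For the energies, the scale is gas-phase electronic energy, from the complex of the two partners. The calculation arrives at an activation barrier of 5.2 kcal/mol. The blind guess of 9.0 kcal/mol for the barrier lies 3.8 kcal/mol over the calculated value. On the product side, the computation returns a reaction energy that comes to -2.5 kcal/mol between the minima at either end. The start is one located arrangement of the partners, in one conformer, which need not be the lowest. Not drawn is a hydrogen bond at all three points, from a hydroxyl hydrogen to an oxygen (one bond from C7). The saddle point lies below the separated partners.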